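`C=[C:7]([C:3](C)=[O:8])[C:1](C)=O`

Two acetyl groups and a methylene end sit on one carbon, C7, in the reactant: C7 is an alkene carbon, doubly bonded to the terminal methylene carbon and singly bonded to the carbonyl carbons C1 and C3. The step is drawn as `C=[C:7]([C:3](C)=[O:8])[C:1](C)=O>>C=[C:7]=[C:3](C)[O:8][C:1](C)=O`. Its class: steps of two public data sets, computed anew, in which bonds between the same elements form, break and change their order in the same pattern.

The reactant is a diketone whose two carbonyl groups are both attached to the same alkene carbon. Each carbonyl carbon, C1 and C3, bears a methyl group and a carbonyl oxygen; the oxygen on C3 is labelled O8, and the oxygen on C1 carries no label. No hydrogen stands on C1, C3, C7 or O8. The step is an isomerisation, with one molecule on each side of the arrow and the same atoms in both. Four bonds change, all among C1, C3, C7 and O8. C1-C7 breaks and C1-O8 forms. C3-O8 drops to a single bond, and C3-C7 rises to a double bond. At the saddle point, these reacting atoms form a ring of four atoms. Neither drawn molecule holds a ring. The product is an allene and an ester: C7 now bears two double bonds, one to the methylene carbon and one to C3, while O8 links C3 to the acetyl carbon C1.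

Electronic energies in the gas phase, barriers from the minimum at the reactant end of the path; both levels on geometries from B3LYP-D3(BJ)/def2-SVP. This step's barrier reads 54.6 kcal/mol at B3LYP/def2-SVP and 55.4 kcal/mol at B3LYP-D3(BJ)/def2-SVP, a move by +0.8 kcal/mol. For that change the class's median is +0.3 kcal/mol over 241 steps computed alike; eight of ten lie between -0.4 kcal/mol and +0.7 kcal/mol; this step lies over the upper end of that span. A small median move, +0.3 kcal/mol: what counts on a next step of this class computed alike is the allowance, 0.7 kcal/mol around the barrier at B3LYP/def2-SVP with the median added: it held in eight of ten or more of these steps. For this step the sum is 54.9 kcal/mol and the barrier at B3LYP-D3(BJ)/def2-SVP 55.4 kcal/mol: 0.5 kcal/mol apart, within the allowance; that allowance is the span's longer side: a step can lie beyond the nearer end of the span and within the allowance; with nothing added the two barriers lie 0.8 kcal/mol apart; this step is itself among the 241 steps counted.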